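What sits on the reacting atoms, as drawn in `C/[CH:8]=[CH:1]\[CH:5]=[CH2:9].FC(F)[CH:2]=[O:7]>>C[C@@H:8]1[CH:1]=[CH:5][CH2:9][O:7][C@@H:2]1C(F)F`? C8 carries a methyl group, C9 is a methylene end, and C2 is the aldehyde carbon with the difluoromethyl group beside it. As drawn, from left to right, this step is a hetero-Diels-Alder reaction of a diene with a heterodienophile. The drawing demands that C8-C2 and C9-O7 form, that C2-O7 drops to a single bond, that C1-C5 rises to a double bond, and that C8-C1 and C5-C9 drop to single bonds. The product ring has six atoms, with O7 between C2 and C9.

What could be said of the climb from these structures alone? The forecaster reasoned that the difluoromethyl group would make the aldehyde a good electron-poor partner and lower the barrier. It reasoned that the methyl group on C8 would make the diene pay to reach the transition state. The forecaster mistook the carbon-oxygen pi bond for a poorer acceptor, when it is a better one than a comparable carbon-carbon pi bond, and so argued that the barrier should stand above that of a comparable all-carbon case. The forecaster reasoned that the strong carbon-oxygen pi bond would make the reaction less exothermic than an all-carbon cycloaddition. It expected the ring and its neighbouring substituents to cost a little more. It expected a clearly downhill reaction all the same.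

A number means nothing until its terms are fixed: here the level is ωB97M-V/def2-TZVP//B3LYP-D3(BJ)/def2-SVP in the gas phase, energies are told in electronic energy and a barrier is measured from the separated molecules, save where something else is named. The transition state computed for this step is the exo one; the endo one lies lower in energy. The calculation arrives at a barrier that comes to 25.7 kcal/mol above the separated molecules, in electronic energy at ωB97M-V/def2-TZVP//B3LYP-D3(BJ)/def2-SVP in the gas phase. The blind forecast of 26.0 kcal/mol for the barrier in electronic energy above the separated molecules at ωB97M-V/def2-TZVP//B3LYP-D3(BJ)/def2-SVP in the gas phase came out 0.3 kcal/mol too high, which counts as a hit.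

Does a bare electronic energy tell the whole story? Zero-point energy is the vibrational energy that a molecule keeps even in its lowest state. With that term included, the calculation reaches a barrier that comes to 28.2 kcal/mol above the separated molecules, in electronic energy with zero-point energy at ωB97M-V/def2-TZVP//B3LYP-D3(BJ)/def2-SVP in the gas phase. Enthalpy brings a barrier that comes to 27.0 kcal/mol above the separated molecules, in enthalpy at ωB97M-V/def2-TZVP//B3LYP-D3(BJ)/def2-SVP in the gas phase. With free energy the answer becomes a barrier that comes to 42.2 kcal/mol above the separated molecules, in free energy (harmonic, 1 atm) at ωB97M-V/def2-TZVP//B3LYP-D3(BJ)/def2-SVP in the gas phase. How much hangs on the low modes? Their treatment gives a barrier that comes to 42.4 kcal/mol above the separated molecules, in free energy (low modes after Grimme, 1 atm) at ωB97M-V/def2-TZVP//B3LYP-D3(BJ)/def2-SVP in the gas phase. And the standard state? The harmonic treatment then gives a barrier that comes to 40.3 kcal/mol above the separated molecules, in free energy (harmonic, 1 M) at ωB97M-V/def2-TZVP//B3LYP-D3(BJ)/def2-SVP in the gas phase. The low-mode treatment gives a barrier that comes to 40.5 kcal/mol above the separated molecules, in free energy (low modes after Grimme, 1 M) at ωB97M-V/def2-TZVP//B3LYP-D3(BJ)/def2-SVP in the gas phase.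

A sceptic still has to ask what the method contributes, with the structures left untouched. The barrier in electronic energy above the separated molecules in the gas phase, always with the saddle point and the minima on both sides as optimised at B3LYP-D3(BJ)/def2-SVP, comes to 19.9 kcal/mol at B3LYP-D3(BJ)/def2-SVP, 24.1 kcal/mol at B3LYP-D3(BJ)/def2-TZVP, 21.1 kcal/mol at M06-2X/6-31G(d), 18.1 kcal/mol at PBE0-D3(BJ)/def2-SVP and 25.7 kcal/mol at ωB97M-V/def2-TZVP. How big is each change, taken from the level of the geometries? The basis set comes up for inspection here: in electronic energy in the gas phase, the change from B3LYP-D3(BJ)/def2-SVP to B3LYP-D3(BJ)/def2-TZVP//B3LYP-D3(BJ)/def2-SVP raises the barrier, counted from the separated molecules, by 4.2 kcal/mol. Two other functionals remain. For the one, in electronic energy in the gas phase, the change from B3LYP-D3(BJ)/def2-SVP to M06-2X/6-31G(d)//B3LYP-D3(BJ)/def2-SVP raises the barrier, counted from the separated molecules, by 1.2 kcal/mol. For the other, in electronic energy in the gas phase, the change from B3LYP-D3(BJ)/def2-SVP to PBE0-D3(BJ)/def2-SVP//B3LYP-D3(BJ)/def2-SVP lowers the barrier, counted from the separated molecules, by 1.8 kcal/mol.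

Where does the step lead? The step shows a -31.0 kcal/mol reaction energy between the minima at the two ends of the path, in electronic energy at ωB97M-V/def2-TZVP//B3LYP-D3(BJ)/def2-SVP in the gas phase. The path also has a -28.4 kcal/mol reaction energy between the minima at the two ends of the path, in electronic energy at B3LYP-D3(BJ)/def2-SVP in the gas phase. The two sides have a -33.5 kcal/mol reaction energy between the separate, relaxed molecules of the two sides, in electronic energy at ωB97M-V/def2-TZVP//B3LYP-D3(BJ)/def2-SVP in the gas phase. The blind forecast of -23.0 kcal/mol for the reaction energy in electronic energy between the separate, relaxed molecules of the two sides at ωB97M-V/def2-TZVP//B3LYP-D3(BJ)/def2-SVP in the gas phase came out 10.5 kcal/mol too high.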